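`N#C[C:6]1=[C:5](c2ccc(Br)cc2)[O:10][C:4](=[O:2])[C:3]1=[O:7]>>N#C[C:6]([C:5](c1ccc(Br)cc1)=[O:10])=[C:3]=[O:7].[C-:4]#[O+:2]`

`CCC[C:5]1=[C:6](C#N)[C:3](=[O:7])[C:4](=[O:2])[O:10]1>>CCC[C:5]([C:6](C#N)=[C:3]=[O:7])=[O:10].[C-:4]#[O+:2]`

The two reactions drawn here belong to one class: read from left to right, each is a loss of carbon monoxide from a furan-2,3-dione to an alpha-oxoketene.

One group separates the two reactions: the substituent on C5 is a 4-bromophenyl group in the 4-bromophenyl member and a propyl group in the propyl member. Every other atom of the two reactants is the same. Each reactant is a five-membered ring of four carbons and one oxygen, and two of those carbons are neighbouring carbonyl carbons. In both members O10 is bonded to C4 and C5, C4 to C3, and C3 to C6, while C5 and C6 share the ring's carbon-carbon double bond. C4 carries O2, C3 carries O7, and C6 carries a cyano group.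

Two bonds break, O10-C4 and C4-C3, and C4 is the atom common to both. No bond forms. O10-C5 rises to a double bond, C6-C5 drops to a single bond, C3-C6 rises to a double bond, and C4-O2 rises to a triple bond.

The varied group sits on C5, which is an end of neither breaking bond; C5 stands next to O10, the ring oxygen that parts from C4. In the 4-bromophenyl member, the bromine stands on the ring carbon opposite the one bonded to C5. In the propyl member, a straight chain of three carbons is bonded to C5.

The products are carbon monoxide, made up of C4 and O2, and an open chain. In that chain C5 keeps the varied group and is a ketone carbon bearing O10, and C6 keeps the cyano group and links C5 to the ketene unit, where C3 stands between C6 and O7.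

Two barriers that lie 1.0 kcal/mol or less apart count as too close to call; the geometries come from the gas phase for both media; every barrier below is an electronic energy at B3LYP-D3(BJ)/def2-SVP; for either member a barrier is the height above the reactant at its lowest located minimum.

For the 4-bromophenyl member the barrier in the gas phase is 32.6 kcal/mol, for the propyl member it is 28.5 kcal/mol; the propyl member's is the lower by 4.1 kcal/mol.

In a conductor-like polarizable continuum model of toluene the barrier is 34.0 kcal/mol for the 4-bromophenyl member and 30.4 kcal/mol for the propyl member; the propyl member's is the lower by 3.6 kcal/mol.

Between the gas phase and the conductor-like model of toluene the two barriers move by +1.4 kcal/mol (the 4-bromophenyl member) and +1.9 kcal/mol (the propyl member): the gap (the propyl member's barrier less the 4-bromophenyl member's) goes from -4.1 kcal/mol to -3.6 kcal/mol and so moves by 0.5 kcal/mol.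

With 345 pairs of 238 reactions of this class counted, a single barrier moves by a median of 1.6 kcal/mol, the gap of a pair by a median of 0.2 kcal/mol, signs left aside; eight of ten gaps stay within 0.5 kcal/mol; among the 196 pairs with a called gap in the gas phase the order is the same in the conductor-like model of toluene for 185, the other way round for none and too close to call for 11; this pair is among those counted.

When a further pair of the class is taken up, the gap in the conductor-like model of toluene is usually found within 0.5 kcal/mol of the gap in the gas phase; a barrier by itself moves by 1.6 kcal/mol in the median, at least twice as far as a gap (0.2 kcal/mol); the 0.5 kcal/mol comes from the spread of the gaps' moves and says nothing of the error of the continuum model.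

For this pair the gap's move is 0.5 kcal/mol: within the 0.5 kcal/mol that covers eight cases of ten; the pair's order holds: the propyl member has the lower barrier in the gas phase and in the conductor-like model of toluene.

How often such an estimate holds was counted on some computed cases of the class; for further cases it may hold less often.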